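Bonds to make and break, by label, in `C=CC[N+:7](=[CH2:6])[O-:9].c1cncc([C:3]#[CH:8])c1>>C=CC[N:7]1[CH2:6][C:3](c2cccnc2)=[CH:8][O:9]1`: C6-C3 and O9-C8 form, C6-N7 drops to a single bond, and C3-C8 goes from triple to double. As drawn, from left to right, this step is a 1,3-dipolar cycloaddition of a nitrone to an alkyne. The left-hand molecule, `C=CC[N+:7](=[CH2:6])[O-:9]`, is the nitrone. Its three reacting atoms run C6, N7, O9: C6 is a methylene end with two hydrogens, double-bonded to N7; N7 carries the formal positive charge and O9 the formal negative one. N7 also bears an allyl group, and the carbon-carbon double bond of that group is drawn unchanged in the product. The partner, `[CH:8]#[C:3]c1cccnc1`, is the alkyne, an ethynylpyridine. C3 is the internal alkyne carbon and bears the pyridine ring, attached at the ring position with one carbon between it and the ring nitrogen. C8 is the terminal alkyne carbon and bears one hydrogen. The labels pair the ends this way: the methylene carbon C6 goes to the ring-bearing C3, and the oxygen O9 goes to the hydrogen-bearing C8. N7-O9 is drawn as a single bond on both sides of the arrow. At the saddle point the reacting atoms form a ring of five atoms. The product, `C=CC[N:7]1[CH2:6][C:3](c2cccnc2)=[CH:8][O:9]1`, has a new ring of five atoms, closed by C6-C3 and O9-C8, with C3-C8 as its one ring double bond. C3 keeps the pyridine ring, C6 is now a ring methylene, and N7, still bearing the allyl group, and O9 are drawn with no formal charge. Geometries from B3LYP-D3(BJ)/def2-SVP; on them electronic energies in the gas phase, barriers from the separated molecules. This step's barrier reads 16.4 kcal/mol at B3LYP/def2-SVP and 8.0 kcal/mol at B3LYP-D3(BJ)/def2-SVP, a move by -8.4 kcal/mol. Its class, 194 steps computed alike, has a median of -7.7 kcal/mol for that change, with eight of ten from -9.1 kcal/mol to -6.1 kcal/mol: this step lies inside that span. In eight of ten or more of these steps the class's median, added to the barrier at B3LYP/def2-SVP, gave the barrier at B3LYP-D3(BJ)/def2-SVP to within 1.6 kcal/mol: on a next step of the class computed alike allow for that much. On this step itself 16.4 kcal/mol with the median added gives 8.7 kcal/mol, 0.7 kcal/mol from the 8.0 kcal/mol at B3LYP-D3(BJ)/def2-SVP: within that allowance.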